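In `COC(=O)C[N+:8](=[CH2:3])[O-:9]` the carbon C3 is a bare methylene end on N8. N8 also carries O9 and a side chain that ends in a methyl ester. In `FC[C:7]#[CH:5]` the terminal carbon C5 has one hydrogen, and C7 bears the fluoromethyl group. The whole step is `COC(=O)C[N+:8](=[CH2:3])[O-:9].FC[C:7]#[CH:5]>>COC(=O)C[N:8]1[CH2:3][C:7](CF)=[CH:5][O:9]1`. As drawn, from left to right, this step is a 1,3-dipolar cycloaddition of a nitrone to an alkyne. Two bonds form, C3-C7 and O9-C5, and a five-membered ring closes through N8. C3-N8 drops to a single bond, and C7-C5 drops to a double bond.

From these structures the forecaster reasoned that a nitrone carbon with no substituent should be a good end of the dipole. It judged the ester group and the fluoromethyl group to add little either way. The forecaster expected the alkyne to react somewhat less readily than an activated alkene, because its triple bond would have to bend. On the energy of the whole step, the forecaster reasoned that the gain from two strong new bonds should outweigh the weak nitrogen-oxygen single bond left in the ring.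

So how high is the climb? Unless something else is named, an energy here is an electronic energy at ωB97M-V/def2-TZVP on geometries from B3LYP-D3(BJ)/def2-SVP in the gas phase and a barrier is counted from the separated molecules. The calculation puts the step at a barrier of 9.0 kcal/mol at ωB97M-V/def2-TZVP//B3LYP-D3(BJ)/def2-SVP in the gas phase, in electronic energy, above the separated molecules. The blind forecast of 15.0 kcal/mol for the barrier in electronic energy above the separated molecules at ωB97M-V/def2-TZVP//B3LYP-D3(BJ)/def2-SVP in the gas phase proved 6.0 kcal/mol too high.

A chemist reading this will want to see the same structures under other methods. With the saddle point and the minima on both sides kept as optimised at B3LYP-D3(BJ)/def2-SVP, the barrier in electronic energy above the separated molecules in the gas phase comes to 2.7 kcal/mol at B3LYP-D3(BJ)/def2-SVP, 7.0 kcal/mol at PBE0-D3(BJ)/def2-TZVP, 9.6 kcal/mol at ωB97X-D/6-311+G(d,p) and 9.0 kcal/mol at ωB97M-V/def2-TZVP. Two of those values can also be put as shifts. With B3LYP-D3(BJ)/def2-SVP as the reference, PBE0-D3(BJ)/def2-TZVP//B3LYP-D3(BJ)/def2-SVP gives a barrier, counted from the separated molecules, that is 4.3 kcal/mol higher, in electronic energy in the gas phase. Likewise, with B3LYP-D3(BJ)/def2-SVP as the reference, ωB97X-D/6-311+G(d,p)//B3LYP-D3(BJ)/def2-SVP gives a barrier, counted from the separated molecules, that is 6.9 kcal/mol higher, in electronic energy in the gas phase.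

The last thing to vary is the surroundings: two solvents, each under two continuum models. The barrier, counted from the separated molecules, rises by 4.9 kcal/mol on the way from the gas phase into a conductor-like polarizable continuum model of acetonitrile, at B3LYP-D3(BJ)/def2-SVP, in electronic energy. Switching the model, the barrier, counted from the separated molecules, rises by 4.2 kcal/mol on the way from the gas phase into the SMD (solvation model based on density) continuum model of acetonitrile, at B3LYP-D3(BJ)/def2-SVP, in electronic energy. For the second solvent, the barrier, counted from the separated molecules, rises by 2.6 kcal/mol on the way from the gas phase into a conductor-like polarizable continuum model of toluene, at B3LYP-D3(BJ)/def2-SVP, in electronic energy. Switching the model once again, the barrier, counted from the separated molecules, rises by 2.4 kcal/mol on the way from the gas phase into the SMD (solvation model based on density) continuum model of toluene, at B3LYP-D3(BJ)/def2-SVP, in electronic energy.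

That leaves the question of where the step leads, which is the ring in `COC(=O)CN1CC(CF)=CO1`. The path ends on a -47.9 kcal/mol reaction energy at ωB97M-V/def2-TZVP//B3LYP-D3(BJ)/def2-SVP in the gas phase, in electronic energy, between the minima at the two ends of the path. The geometry's own method gives a -45.5 kcal/mol reaction energy at B3LYP-D3(BJ)/def2-SVP in the gas phase, in electronic energy, between the minima at the two ends of the path. The step also shows a -54.6 kcal/mol reaction energy at ωB97M-V/def2-TZVP//B3LYP-D3(BJ)/def2-SVP in the gas phase, in electronic energy, between the separate, relaxed molecules of the two sides. The blind forecast of -42.0 kcal/mol for the reaction energy in electronic energy between the separate, relaxed molecules of the two sides at ωB97M-V/def2-TZVP//B3LYP-D3(BJ)/def2-SVP in the gas phase proved 12.6 kcal/mol too high.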